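Start with the groups you can read off the drawing at the reacting atoms: a benzene ring on one alkyne carbon, a lone hydrogen on the other, and on boron a hydrogen and two oxygens. The reaction as drawn is `O=[N+]([O-])c1cccc([C:8]#[CH:2])c1.C1CO[BH:1]O1>>O=[N+]([O-])c1cccc([C:8](=[CH2:2])[B:1]2OCCO2)c1`. As drawn, from left to right, this step is a hydroboration of an alkyne by a free monomeric borane, boron and hydrogen adding to one side over four centres.

What is the alkyne partner? It is an ethynylbenzene with a nitro group on the ring, and the nitro group stands meta to the alkyne. Its two alkyne carbons differ. C8 is the inner one: it is bonded to a ring carbon and carries no hydrogen. C2 is the outer one, the end of the chain, and it carries one hydrogen.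

What is the borane? It is a five-membered ring of one boron, two oxygens and two methylene carbons. Its boron, B1, is bonded to both ring oxygens and to one hydrogen, H1, and you can count three bonds at that atom.

Which bonds change? Two bonds form and one breaks. C8-B1 forms, and C2-H1 forms. B1-H1 breaks. The triple bond between C8 and C2 is drawn as a double bond in the product.

And what is new in the product? C8 now bears the boron ring beside the benzene ring, and C2 is a methylene end, with the former H1 as its second hydrogen.

In this class two molecules meet at the saddle point; its barriers here are measured from the separated molecules, at B3LYP-D3(BJ)/def2-SVP, on that level's own geometries and harmonic frequencies, each gas ideal at 1 atm, 298.15 K. A Gibbs free energy of activation adds to the electronic barrier the changes in zero-point energy, thermal enthalpy and, times minus the temperature, entropy. This step's barrier goes from 30.4 kcal/mol in electronic energy to 42.8 kcal/mol in free energy: by +12.4 kcal/mol. Two molecules become one unit at the saddle point, so free motion turns into vibration: the entropy term alone comes to +12.8 kcal/mol. Counted over 126 of the class's steps, the correction has a median of +12.8 kcal/mol; the middle four fifths reach from +11.2 kcal/mol to +14.2 kcal/mol; the step told here lies inside that range. The rule to carry over: electronic barrier plus 12.8 kcal/mol gives the barrier in free energy, within 1.6 kcal/mol for at least four in five counted steps. Applied here the rule yields 43.2 kcal/mol, the calculation 42.8 kcal/mol; that leaves 0.4 kcal/mol, which is inside the margin.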